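`C[CH:1]=[C:5]=O.CC(C)[CH:7]=[O:6]`

Structures first. C1 is the terminal carbon of the ketene: it carries a methyl group and one hydrogen, and it is double-bonded to C5. C5 is the central ketene carbon, and its other double bond goes to the ketene oxygen. On the other partner, C7 is the aldehyde carbon, with an isopropyl group and one hydrogen on it, and it is double-bonded to O6. The two molecules are `C[CH:1]=[C:5]=O` and `CC(C)[CH:7]=[O:6]`, and the product is `CC(C)[C@@H]1OC(=O)[C@@H]1C`. That product is drawn with a four-membered ring of three carbons and one oxygen. The ketene oxygen stays outside the ring as a carbonyl oxygen.

Two bonds form. C1-C7 joins the terminal ketene carbon to the aldehyde carbon, and C5-O6 joins the central ketene carbon to the aldehyde oxygen. C1-C5 drops to a single bond. C7-O6 drops to a single bond as well.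

The forecaster reasoned that C5 was the electrophilic site of the ketene and that O6 was the most nucleophilic site of its partner. It reasoned that a lone pair of O6 would make the natural first contact by reaching toward C5. The forecaster expected C5-O6 to change first, with C1 swinging in to C7 only once that contact had gone some way. The forecaster argued that neutral partners and a weak oxygen lone pair would weigh on the barrier, with no catalyst or polar medium to stabilise the separated charge. The forecaster judged that the transition state should be central because the step would release only a limited amount of energy. The forecaster concluded that the path would pass a single saddle and run in two stages, with a drawn-out charge-separated region ahead of the closure at C1-C7.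

Conventions for these notes: barriers are counted from the complex of the two partners; unless something else is named they are given in electronic energy, in the gas phase, at B3LYP-D3(BJ)/def2-SVP. The charges are IAO charges and the bond orders are of Wiberg's kind, in the IAO basis.

Now along the path. Start with the two new contacts, C1-C7 and C5-O6: at 26% of the stretch of the path in which the bonds change the electronic energy at B3LYP-D3(BJ)/def2-SVP in the gas phase is 24.0 kcal/mol above the complex of the two partners, with C1-C7 at 2.37 Å (bond order 0.22), C5-O6 at 1.87 Å (0.33). Where does the transition state lie? The transition state comes at 30% of the stretch of the path in which the bonds change. The saddle point gives a barrier in electronic energy above the complex of the two partners at B3LYP-D3(BJ)/def2-SVP in the gas phase that comes to 24.6 kcal/mol. Beside it goes a second figure for the same saddle point, a barrier in electronic energy above the complex of the two partners at ωB97M-V/def2-TZVP//B3LYP-D3(BJ)/def2-SVP in the gas phase that comes to 26.3 kcal/mol. On height, the blind forecast of 32.0 kcal/mol for the barrier in electronic energy above the complex of the two partners at B3LYP-D3(BJ)/def2-SVP in the gas phase came out 7.4 kcal/mol too high. As for position, the blind forecast that the transition state would be central does not hold: judged by how far the bond changes have come, the transition state is early.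

Do the two new bonds change together or one after the other? C5-O6 is half changed at 35% of the stretch of the path in which the bonds change. C1-C7 is half changed at 41% of that stretch. The blind forecast that C5-O6 would change before C1-C7 along the path has the numbers leaning in its favour: they put C5-O6 ahead, though not by enough on every measure for a firm call.

Close to the product end, the four ring bonds are the place to look, and the two new ones carry the story: at 98% of the stretch of the path in which the bonds change the electronic energy at B3LYP-D3(BJ)/def2-SVP in the gas phase is 12.3 kcal/mol below the complex of the two partners, with C1-C7 at 1.61 Å (bond order 0.93), C5-O6 at 1.38 Å (0.99). The profile as a whole: the blind forecast that the path would run in two stages does not hold: the path runs in one stage.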